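What changes in the step `CC(C)C[C:2](=[O:7])/[CH:8]=[CH:4]\[O:6][SiH:9](C)C>>CC(C)C/[C:2]([O:7][SiH:9](C)C)=[CH:8]/[CH:4]=[O:6]`, and what barrier does it have?

The step drawn here, read from left to right, is a 1,5-shift of a silyl group between the two oxygens of a silyl enol ether of a 1,3-dicarbonyl compound.

The bond to be made is O7-Si9, and the bond to be broken is O6-Si9. Both molecules are open chains as drawn, and neither holds a ring. The reactant has a ketone at one end of its chain: C2 carries a double bond to O7, an isobutyl group through that group's methylene carbon, and C8. C8 bears one hydrogen and is doubly bonded to C4, which bears one hydrogen and O6. As drawn, C2 and O6 stand cis across the C8-C4 double bond. O6 is singly bonded to C4 and to Si9. Si9 carries one hydrogen and two methyl groups, and these three stay on the silicon atom through the step. None of the bonds of the isobutyl group changes.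

Along the chain between the two oxygens, O7-C2 drops to a single bond, C2-C8 rises to a double bond, C8-C4 drops to a single bond and C4-O6 rises to a double bond. In the product, Si9 is bonded to O7, C2 bears the silyl ether oxygen O7 and the isobutyl group, and C4 is an aldehyde carbon with its one hydrogen. As drawn, O7 and C4 stand cis across the new C2-C8 double bond.

Both barriers are electronic energies in the gas phase, counted from the reactant at its lowest located minimum, on geometries from B3LYP-D3(BJ)/def2-SVP. 7.6 kcal/mol at B3LYP-D3(BJ)/def2-SVP, 8.3 kcal/mol at B3LYP-D3(BJ)/def2-TZVP: this step's barrier moves by +0.7 kcal/mol between the two. The class's own record, 96 steps computed alike: a median move of +0.7 kcal/mol, eight of ten from +0.2 kcal/mol to +1.4 kcal/mol: this step lies inside that span. What to allow for on a next step of this class computed alike: 0.7 kcal/mol around the barrier at B3LYP-D3(BJ)/def2-SVP with the class's median added, as in eight of ten or more of these steps. For this step too the sum came within the allowance: 8.3 kcal/mol, 0.0 kcal/mol from its barrier at B3LYP-D3(BJ)/def2-TZVP; with nothing added the two barriers lie 0.7 kcal/mol apart; this step is itself among the 96 steps counted.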